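`C[C:8]([CH:5]=[CH2:9])=[CH2:3].C[N:4]=[O:6]`

Read off the drawings, each diene carries one group on C8, the inner carbon that is joined to the methylene end C3 on one side and to C5 on the other. The partner is the same nitroso compound every time, `C[N:4]=[O:6]`, with a methyl group on N4 and nothing but N4 on O6. For the methyl member the whole change is drawn as `C[C:8]([CH:5]=[CH2:9])=[CH2:3].C[N:4]=[O:6]>>C[C:8]1=[CH:5][CH2:9][N:4](C)[O:6][CH2:3]1`.

Which bonds change in all five members? C9-N4 forms and C3-O6 forms. C5-C8 rises to a double bond. C9-C5 drops to a single bond, C8-C3 drops to a single bond, and N4-O6 drops to a single bond. The product is a ring of six atoms that holds nitrogen and oxygen side by side, with one double bond left between the two inner carbons of the former diene.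

Where does the varied group sit relative to the new bonds? C8 takes up no new bond itself. It is the direct neighbour of C3, the carbon that bonds to oxygen, and it is separated from C9, the carbon that bonds to nitrogen, by C5. In the product the group stands on the remaining double bond.

How can the members be grouped as drawn? Three dienes bind the group to C8 through a carbon atom: the methyl member `C=CC(=C)C`, the cyano member `C=CC(=C)C#N` and the trifluoromethyl member `C=CC(=C)C(F)(F)F`. Two bind it through a halogen atom: the bromo member `C=CC(=C)Br` and the chloro member `C=CC(=C)Cl`. In each of the five calculations the reacting atoms form a ring of six atoms at the transition state.

How high is the climb, and how does it change with the group? For what comes next, the level is ωB97M-V/def2-TZVP//B3LYP-D3(BJ)/def2-SVP in the gas phase and the energies are given in electronic energy, unless something else is named; a barrier is counted from the separated molecules. The members are compared by their exo transition states, and the endo ones are left out. Setting neighbours side by side, the barrier in electronic energy above the separated molecules at ωB97M-V/def2-TZVP//B3LYP-D3(BJ)/def2-SVP in the gas phase for the methyl member, 22.5 kcal/mol, and that for the cyano member, 21.8 kcal/mol, are about the same. Going on to the first halogen, the barrier in electronic energy above the separated molecules at ωB97M-V/def2-TZVP//B3LYP-D3(BJ)/def2-SVP in the gas phase for the cyano member, 21.8 kcal/mol, and that for the bromo member, 22.1 kcal/mol, are about the same. Between the two halogens, the barrier in electronic energy above the separated molecules at ωB97M-V/def2-TZVP//B3LYP-D3(BJ)/def2-SVP in the gas phase for the bromo member, 22.1 kcal/mol, and that for the chloro member, 22.3 kcal/mol, are about the same. For the last pair, the barrier in electronic energy above the separated molecules at ωB97M-V/def2-TZVP//B3LYP-D3(BJ)/def2-SVP in the gas phase for the chloro member, 22.3 kcal/mol, is higher than that for the trifluoromethyl member, 20.9 kcal/mol. Over the five members the calculation finds a range of 1.6 kcal/mol between the lowest and the highest value of the barrier in electronic energy above the separated molecules at ωB97M-V/def2-TZVP//B3LYP-D3(BJ)/def2-SVP in the gas phase in the series.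

What does each reaction give back once the ring is closed? The five values stand as follows, in rising order of the reaction energy in electronic energy between the separate, relaxed molecules of the two sides at ωB97M-V/def2-TZVP//B3LYP-D3(BJ)/def2-SVP in the gas phase: the trifluoromethyl member, -37.8 kcal/mol; the cyano member, -36.6 kcal/mol, and the bromo member, -36.3 kcal/mol, and the chloro member, -35.9 kcal/mol, and the methyl member, -35.8 kcal/mol, about the same.

How far have the bonds come at the top of the climb? On the measure used, bond orders are Wiberg bond orders in the IAO basis, at B3LYP-D3(BJ)/def2-SVP. By that measure the transition state is early in all five members. For the methyl member, the two forming bonds have made 39% of their change in bond order on average at the transition state of the methyl member, and for the trifluoromethyl member, the two forming bonds have made 38% of their change in bond order on average at the transition state of the trifluoromethyl member.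

Which of the two new bonds has come further? In the diene with the methyl group, at the transition state of the methyl member, C3-O6 is less advanced than C9-N4. With the cyano group, C9-N4 is further along than C3-O6 at the transition state of the cyano member. The two halogen members read alike: at the transition state of the bromo member, C9-N4 is further along than C3-O6, and at the transition state of the chloro member, C3-O6 is less advanced than C9-N4. With the trifluoromethyl group, C9-N4 is further along than C3-O6 at the transition state of the trifluoromethyl member.

How evenly do the six bonds change? The optimised saddle points have a synchronicity of 0.76 at the transition state of the methyl member, a synchronicity of 0.77 at the transition state of the cyano member and a synchronicity of 0.74 at the transition state of the bromo member. The other two have a synchronicity of 0.73 at the transition state of the chloro member and a synchronicity of 0.71 at the transition state of the trifluoromethyl member.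

What about the bond to nitrogen, at the end of the diene away from the group? The computed structures show a C9-N4 distance of 1.95 Å at the transition state of the methyl member, a C9-N4 distance of 1.96 Å at the transition state of the cyano member and a C9-N4 distance of 1.94 Å at the transition state of the bromo member. For the remaining members they show a C9-N4 distance of 1.93 Å at the transition state of the chloro member and a C9-N4 distance of 1.92 Å at the transition state of the trifluoromethyl member.

And the bond to oxygen, which closes at the carbon next to the group? The five saddle points line up in rising order of the length of C3-O6 at the transition state: the cyano member, 2.23 Å, and the methyl member, 2.25 Å, about the same; the bromo member, 2.29 Å, and the trifluoromethyl member, 2.29 Å, and the chloro member, 2.30 Å, about the same.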